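Which bonds change in the step below, what barrier does it have, and what margin belongs on a further step of its class? In `C/[N+:6]([O-:2])=[CH:7]/C#N` a methyl group and the oxygen O2 sit on N6, and a cyano group and one hydrogen sit on C7; in `CS(=O)(=O)[C:8]#[N:1]` a methylsulfonyl group sits on C8, and the product drawn is `CS(=O)(=O)[C:8]1=[N:1][C@@H:7](C#N)[N:6](C)[O:2]1`. The step drawn here, read from left to right, is a 1,3-dipolar cycloaddition of a nitrone to a cyano group. The molecule that holds O2 is the nitrone: C7-N6 is a double bond, N6 bears a formal positive charge and O2 a formal negative charge. Its partner is methanesulfonyl cyanide, in which C8 is joined to N1 by a triple bond and to sulfur by a single bond. C7-N1 forms, joining N1 to the carbon that bears the cyano group, and O2-C8 forms, joining O2 to the carbon that bears the sulfonyl group. C7-N6 drops to a single bond. N1-C8 is a double bond in the product. The product holds a five-membered ring of O2, N6, C7, N1 and C8 and has no formal charges. In it, C7 bears four different groups and is drawn as one configuration. Barriers are heights above the separated molecules; nothing was optimised in a solvent model: the gas-phase geometries are kept, and the energy in such a model is computed on them as they are; every barrier here is an electronic energy at B3LYP-D3(BJ)/def2-SVP. This step's barrier stands at 6.2 kcal/mol in the gas phase and at 8.6 kcal/mol in a conductor-like polarizable continuum model of toluene: a change of +2.4 kcal/mol. Taking the 56 counted steps of the class together, eight of ten shifts lie from +0.9 kcal/mol to +3.3 kcal/mol, around a median of +2.2 kcal/mol; this step belongs to those counted and lies within that span. For a further step that belongs to this class, the class's rule gives that step's barrier in the conductor-like model of toluene as the one in the gas phase plus 2.2 kcal/mol; the margin on that is 1.3 kcal/mol, the span's greatest distance from the median; the margin takes up the spread of the shift: how near a continuum model comes to a real solvent is another matter; the margin of this class is larger than half of its median shift (1.3 kcal/mol against 2.2 kcal/mol): in eight of ten counted steps the barrier shifts the same way, by +0.9 kcal/mol at one end and +3.3 kcal/mol at the other. Taking this step as the case, 6.2 kcal/mol plus 2.2 kcal/mol is 8.4 kcal/mol, and the calculation in the conductor-like model of toluene has 8.6 kcal/mol; the gap, 0.2 kcal/mol, lies inside the margin; without the 2.2 kcal/mol of the rule the gap is 2.4 kcal/mol.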